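`CC[C:5](CC)([CH2:3]C(F)(F)F)[S@:2](C)=[O:7]`

Question: which bonds does this step make and break, and what is each molecule on its two sides?

Answer: in the reactant, C5 has four neighbours: two ethyl groups, C3 and the sulfur S2. C3 bears the trifluoromethyl group and two hydrogens, H3 among them, while S2 bears a methyl group and the oxygen O7. The reaction as drawn is `CC[C:5](CC)([CH2:3]C(F)(F)F)[S@:2](C)=[O:7]>>CC[C:5](CC)=[CH:3]C(F)(F)F.C[S:2][OH:7]`. As drawn, from left to right, this step is a sulfoxide syn elimination. The left side is one molecule, the sulfoxide `CC[C:5](CC)([CH2:3]C(F)(F)F)[S@:2](C)=[O:7]`, and S2 is drawn there as a stereocentre. The path from H3 to O7 in this molecule runs through C3, C5 and S2. The right side holds two molecules. One is the alkene `CC[C:5](=[CH:3]C(F)(F)F)CC`, in which C3-C5 rises to a double bond. The other is `C[S:2][OH:7]`, in which S2 carries the methyl group and O7, and O7 carries the former H3. On the product side H3-O7 forms, the one new bond to hydrogen. H3-C3 breaks, and C5-S2 breaks. The sulfur-oxygen bond is drawn double on the left and single on the right.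

Both levels are run on one set of geometries, from B3LYP-D3(BJ)/def2-SVP; a reaction energy is the difference between the separate, relaxed molecules of the two sides; the energies are electronic, in the gas phase. At B3LYP-D3(BJ)/def2-SVP this step's reaction energy is 12.2 kcal/mol; at ωB97M-V/def2-TZVP it is 15.7 kcal/mol: the reaction energy shifts by +3.5 kcal/mol. Over 121 counted steps of this class, the shift has its median at +6.0 kcal/mol; +4.6 kcal/mol to +7.3 kcal/mol holds eight of ten; this step is not among those counted; it lies under that span. On a further step of the class, add 6.0 kcal/mol to the value at B3LYP-D3(BJ)/def2-SVP, and the result estimates that step's reaction energy at ωB97M-V/def2-TZVP, usually to within 1.4 kcal/mol (how far that span reaches from its median); that margin is on the change of level alone. Worked on this step, 12.2 kcal/mol plus 6.0 kcal/mol makes 18.2 kcal/mol; at ωB97M-V/def2-TZVP the calculation gives 15.7 kcal/mol, a gap of 2.5 kcal/mol, outside the margin; taken over unchanged, the value at B3LYP-D3(BJ)/def2-SVP would lie 3.5 kcal/mol from the one at ωB97M-V/def2-TZVP.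

How often such an estimate holds was counted on some computed cases of the class; for further cases it may hold less often.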